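The forecaster thought at once of a six-membered ring closing from a four-carbon chain and a two-carbon unit. I start from the same drawings. Partner A is `[CH2:3]=[CH:1][C:7](=[CH2:6])CC`, which bears C1, C3, C6 and C7, and partner B is `C/[CH:9]=[CH:8]/[N+](=O)[O-]`, which bears C8 and C9. In partner A the ethyl group stands on C7. In partner B the nitro group stands on C8 and a methyl group on C9. The product is `CCC1=CC[C@H](C)[C@@H]([N+](=O)[O-])C1`.

I read off the bonds. C3-C9 forms. C6-C8 forms. Those are the two new bonds, and they make a cyclohexene. C1-C7 rises to a double bond. Each of C3-C1, C7-C6 and C9-C8 drops to a single bond. The reacting atoms form a ring of six at the saddle point, and the arrangement is endo.

Now the forecast, step by step. The forecaster reasoned that the nitro group would pull electron density out of partner B. It thought the alkyl-bearing partner A would be the richer side. The filled frontier orbital of partner A and the empty one of partner B should then lie close in energy. The forecaster expected that closeness to ease the climb. The methyl group on C9 was thought to add something back to it. On the two new bonds, the forecaster reasoned that the nitro group would polarise partner B. It expected the carbon remote from the nitro group to bond more tightly, and it expected the other contact to stay longer. With such a polarised partner, the forecaster pictured a saddle point that would still look like the reactants.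

I turn to the optimised saddle point and take the geometry before anything else. At the methyl-bearing carbon I find C3-C9 measuring 2.15 Å at the transition state. The forecast of 2.15 Å for C3-C9 is exactly the calculated value and counts as a hit. At the nitro-bearing carbon there is C6-C8 measuring 2.38 Å. For this second contact, the forecast of 2.45 Å for C6-C8 is 0.07 Å longer than the calculated value and counts as a hit. For scale I note the finished ring, which has C3-C9 measuring 1.54 Å at the product end of the path and C6-C8 measuring 1.52 Å.

The orbitals come next. In the computed frontier energies, the gap from the HOMO of partner A to the LUMO of partner B at B3LYP-D3(BJ)/def2-SVP, 4.0 eV, is smaller than the gap from the HOMO of partner B to the LUMO of partner A at B3LYP-D3(BJ)/def2-SVP, 7.2 eV. I also want the flow of charge. A convention is needed here: by bond order is meant the Wiberg bond order in the IAO basis, by charge the IAO charge, at B3LYP-D3(BJ)/def2-SVP. With that fixed, partner A has given up 0.14 e of charge at the transition state.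

How far have the bonds come? C3-C9 has made 40% of its change in bond order at the transition state, and C6-C8 has made 26% of its change in bond order. Across the pair, the two forming bonds have made 33% of their change in bond order on average. On the position of the saddle point along the path, the blind forecast that the transition state would be early holds: the saddle point is early.

Only the energy is left, and I fix the convention before I quote one: what follows is enthalpy at ωB97M-V/def2-TZVP on geometries from B3LYP-D3(BJ)/def2-SVP in the gas phase wherever nothing else is named, with each barrier counted from the separated molecules. I ask what the ring closure returns, and the calculation finds a -45.9 kcal/mol reaction energy in enthalpy between the separate, relaxed molecules of the two sides at ωB97M-V/def2-TZVP//B3LYP-D3(BJ)/def2-SVP in the gas phase. Then I ask what building the saddle point costs each side. The 19.8 kcal/mol of electronic energy to distort partner A, the 11.5 kcal/mol of electronic energy to distort partner B and the electronic interaction energy of -21.8 kcal/mol between them add up to the barrier of 9.5 kcal/mol in electronic energy above the separated molecules at B3LYP-D3(BJ)/def2-SVP in the gas phase. The medium is a quick check: going from the gas phase to a conductor-like polarizable continuum model of acetonitrile at B3LYP-D3(BJ)/def2-SVP, in electronic energy, moves the barrier, counted from the separated molecules, by 0.2 kcal/mol, which counts as about the same. That leaves the height of the climb itself, which comes out as a barrier in enthalpy above the separated molecules at ωB97M-V/def2-TZVP//B3LYP-D3(BJ)/def2-SVP in the gas phase that comes to 17.8 kcal/mol. The blind forecast of 19.0 kcal/mol for the barrier in enthalpy above the separated molecules at ωB97M-V/def2-TZVP//B3LYP-D3(BJ)/def2-SVP in the gas phase lies 1.2 kcal/mol over the calculated value and counts as a hit.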